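Two bonds have to be made in `CC(=O)[N-:5]/[N+:4](C)=[N:1]/C.CC(C)[C:9]#[CH:2]>>CC(=O)[N:5]1[N:4](C)[N:1](C)[CH:2]=[C:9]1C(C)C`: N1-C2 and N5-C9. Nothing on the list of changes is broken outright: N1-N4 drops to a single bond, C2-C9 drops to a double bond, and N4-N5 is drawn single on both sides. The structures show where these changes sit. The nitrogen chain `C/[N:1]=[N+:4](\C)[N-:5]C(C)=O` is open. N5 carries the acetyl group and the formal negative charge. N4, in the middle, carries a methyl group and the formal positive charge. N1, at the other end, carries a methyl group and is joined to N4 by the double bond. The two ends of this chain, N1 and N5, are the atoms that take up the new bonds. The alkyne `[CH:2]#[C:9]C(C)C` has two carbons to give: C2 is the terminal carbon with its hydrogen, and C9 carries the isopropyl group. The labels fix which end meets which: N1 is joined to the hydrogen-bearing C2 and N5 to C9, so the nitrogen with the acetyl group is bonded to the carbon with the isopropyl group. In the product `CC(=O)[N:5]1[C:9](C(C)C)=[CH:2][N:1](C)[N:4]1C` the atoms N5, N4, N1, C2 and C9 make up a five-membered ring. That ring holds three adjacent nitrogens and one carbon-carbon double bond, C2-C9, and each substituent stays on the atom that carried it in the reactants. The formal charges of the chain are gone from the drawn product. At the saddle point the reacting atoms form a ring of five atoms, with N1-C2 and N5-C9 both being made in the same step.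

No structure was relaxed in a solvent: each number there rests on single points at the gas-phase geometries and is set against the gas phase; energies are electronic, at B3LYP-D3(BJ)/def2-SVP, the barrier counted from the complex of the two partners; 0.5 kcal/mol or less counts as about the same. The calculation finds a barrier of 13.1 kcal/mol in the gas phase for closing this ring. The conductor-like model raises the barrier by 1.6 kcal/mol in acetonitrile and raises it by 0.9 kcal/mol in toluene. SMD raises the barrier by 1.5 kcal/mol in acetonitrile and raises it by 0.2 kcal/mol in toluene: the second counts as about the same as in the gas phase. The two continuum models part most for toluene: SMD gives a barrier 0.7 kcal/mol lower than the conductor-like model. By charge is meant the IAO charge. The labelled atoms are the chain nitrogens N1, N4 and N5 and the alkyne carbons C2 and C9; at them N1-C2 and N5-C9 form, N1-N4 drops to a single bond, C2-C9 drops to a double bond, and N4-N5 stands drawn single throughout. The labelled atoms bear 0.30 e less charge, whatever its sign, at the transition state than at the reactant end of the path. Of every 100 steps computed alike whose labelled atoms bear over 0.10 e less charge, signs aside, at the transition state, acetonitrile in the conductor-like model lowers the barrier in 31, leaves it about the same in 35 and raises it in 34: this step is one of the 34 with the higher barrier; in SMD acetonitrile raises this step's barrier.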